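Two bonds define the step `Cl[C:8][CH2:9]c1ccoc1>>Cl/[CH:8]=[CH:9]/c1ccoc1`: H9-C8 forms and H9-C9 breaks, while C9-C8 rises to a double bond. The hydrogen H9 travels from C9 to its neighbour C8, the carbon that carries the chlorine atom. The companion step, `Cl[C:8][CH2:9]C1CCCC1>>Cl/[CH:8]=[CH:9]/C1CCCC1`, makes and breaks the same bonds. The two reactions differ in one group on C9: a 3-furyl ring in one, a cyclopentyl ring in the other. Each group is a ring of five atoms, one holding an oxygen atom, the other all carbon. The changed group stands directly on an atom that loses a bond, and one atom away from C8, which gains one.

How high is the barrier with each group? Does the change reach H9-C9, the bond on the carbon that bears the group, and does it reach H9-C8, one atom away? What charge does C9 carry at the transition state, and where does each step end?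

The barrier comes first in this discussion. Energies are given in electronic energy at ωB97M-V/def2-TZVP//B3LYP-D3(BJ)/def2-SVP in the gas phase and a barrier is counted from the minimum at the reactant end of the path, unless something else is named. For the pair, going from the cyclopentyl member to the 3-furyl member lowers the barrier in electronic energy above the minimum at the reactant end of the path at ωB97M-V/def2-TZVP//B3LYP-D3(BJ)/def2-SVP in the gas phase by 1.2 kcal/mol, from 8.6 kcal/mol to 7.4 kcal/mol.

Attention then moves to the two transition states. Bond orders are Wiberg bond orders in the IAO basis and charges are IAO charges, at B3LYP-D3(BJ)/def2-SVP. On the position of the saddle point, the transition state is central in both members. Across the pair, the two members are about the same in the H9-C8 distance, the H9-C9 distance, the charge on H9 and the charge on C8, all at the transition state.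

Each transition state also sets its own two distances against one another, and the step with the 3-furyl group comes up here. H9-C9 at the transition state of the 3-furyl member, 1.28 Å, is shorter than H9-C8, 1.35 Å. The cyclopentyl structure has its own pair: H9-C8 at the transition state of the cyclopentyl member, 1.33 Å, and H9-C9, 1.30 Å, are about the same.

The remaining reacting atom to examine is C9, the carbon that bears the changed group. On that carbon, the charge on C9 at the transition state of the cyclopentyl member, -0.10 e, is more positive than that at the transition state of the 3-furyl member, -0.13 e.

The step ends at the products, where C9-C8 is drawn as a double bond and the former H9 stands on C8. The reaction energy in electronic energy between the minima at the two ends of the path at ωB97M-V/def2-TZVP//B3LYP-D3(BJ)/def2-SVP in the gas phase for the 3-furyl member, -60.9 kcal/mol, is lower than that for the cyclopentyl member, -58.1 kcal/mol.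

How far the barrier difference hangs on the method can be read from one further pair of values, which the reader may set beside the first. The cyclopentyl member has a barrier of 9.5 kcal/mol in electronic energy above the minimum at the reactant end of the path at B3LYP-D3(BJ)/def2-SVP in the gas phase for the cyclopentyl member. The 3-furyl member has a barrier of 7.0 kcal/mol in electronic energy above the minimum at the reactant end of the path at B3LYP-D3(BJ)/def2-SVP in the gas phase for the 3-furyl member.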